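In `CC(=O)N[c:6]1o[cH:1][cH:2][cH:5]1.FC[CH:9]=[O:4]>>CC(=O)N[C@:6]12O[C@H:1]([CH:2]=[CH:5]1)[O:4][C@@H:9]2CF` I must make two bonds: C6-C9 and C1-O4. No bond breaks outright. I read the rest off the drawing, atom by atom. C6 carries the amide nitrogen and sits in the five-membered ring, bonded to the ring oxygen. C1 sits on the other side of that oxygen. C9 is the aldehyde carbon, with the fluoromethyl group on it, and O4 is its oxygen. C9-O4 drops to a single bond. C6-C5 drops to a single bond. C2-C1 drops to a single bond. C5-C2 rises to a double bond. The reacting atoms make a ring of six atoms, and the transition state is endo.

The step drawn here, read from left to right, is a hetero-Diels-Alder reaction of a diene with a heterodienophile.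

Now I turn to the energy of that step. How high is the barrier? From which starting point do I count it? How far does the number move when the method changes? I settle the terms before any number. The level is ωB97M-V/def2-TZVP//B3LYP-D3(BJ)/def2-SVP in the gas phase, the energies are given in electronic energy and a barrier is counted from the separated molecules, unless something else is named.

For the saddle point the calculation finds a 19.6 kcal/mol barrier in electronic energy above the separated molecules at ωB97M-V/def2-TZVP//B3LYP-D3(BJ)/def2-SVP in the gas phase. That is one starting point. The two partners also form a complex at the reactant end of the path, and that minimum is a starting point of its own. Taken from there, the step has a 26.3 kcal/mol barrier in electronic energy above the complex of the two partners at ωB97M-V/def2-TZVP//B3LYP-D3(BJ)/def2-SVP in the gas phase. How far apart do the two zeros lie with the method that made the geometries?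

Counted from the complex of the two partners the barrier in electronic energy at B3LYP-D3(BJ)/def2-SVP in the gas phase is 10.3 kcal/mol higher than counted from the separated molecules. Keep basis-set superposition in mind: with a double-zeta basis, partners that sit close use each other's basis functions, so the complex and the saddle point both come out a few kcal/mol too low relative to the separated molecules.

Now I return to the separated molecules. What does each method make of this one saddle point?

With the saddle point and the minima on both sides kept as optimised at B3LYP-D3(BJ)/def2-SVP, the barrier in electronic energy above the separated molecules in the gas phase comes to 18.0 kcal/mol at B3LYP-D3(BJ)/def2-SVP, 20.4 kcal/mol at M06-2X/6-311+G(d,p), 17.8 kcal/mol at M06-2X/6-31G(d), 19.4 kcal/mol at ωB97X-D/def2-SVP and 19.6 kcal/mol at ωB97M-V/def2-TZVP.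

I take the shifts one at a time. With B3LYP-D3(BJ)/def2-SVP as the reference, ωB97X-D/def2-SVP//B3LYP-D3(BJ)/def2-SVP gives a barrier, counted from the separated molecules, that is 1.4 kcal/mol higher, in electronic energy in the gas phase. Next, with B3LYP-D3(BJ)/def2-SVP as the reference, M06-2X/6-311+G(d,p)//B3LYP-D3(BJ)/def2-SVP gives a barrier, counted from the separated molecules, that is 2.4 kcal/mol higher, in electronic energy in the gas phase. In the same way, with B3LYP-D3(BJ)/def2-SVP as the reference, M06-2X/6-31G(d)//B3LYP-D3(BJ)/def2-SVP moves the barrier, counted from the separated molecules, by no more than 0.2 kcal/mol, in electronic energy in the gas phase: the two values count as about the same.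

One question is left: where does the step lead? The path has a reaction energy that comes to 4.6 kcal/mol in electronic energy between the minima at the two ends of the path at ωB97M-V/def2-TZVP//B3LYP-D3(BJ)/def2-SVP in the gas phase. It also has a reaction energy that comes to 12.8 kcal/mol in electronic energy between the minima at the two ends of the path at B3LYP-D3(BJ)/def2-SVP in the gas phase.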